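`C=[C:4]1[C:2](C)(N)[C:7]12C[CH:9]2C`

An amino group and a methyl group sit on C2, an exocyclic methylene group sits on C4, and a methyl group and one hydrogen sit on C9 in the step `C=[C:4]1[C:2](C)(N)[C:7]12C[CH:9]2C>>C=[C:4]1[CH:9](C)C/[C:7]1=[C:2](/C)N`. The steps of its class are taken from two public data sets and computed anew: those in which the same pattern of bonds between the same elements forms, breaks and changes in order.

The reactant is a spiropentane: two three-membered rings share C7, the spiro carbon. One ring is made of C2, C4 and C7. The other is made of C7, C9 and a methylene carbon that carries no label. All four bonds of C7 are ring bonds, and C7 bears no hydrogen and no substituent. C2 bears no hydrogen either: its four bonds go to C4, C7, the nitrogen of the amino group and the carbon of its methyl group. C4 is bonded to C2 and C7 in the ring and doubly bonded to the methylene carbon outside it. C9 is bonded to C7, the unlabelled ring carbon, its methyl group and its hydrogen. The molecule carries no formal charge.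

Four bonds change, and all of them lie among C2, C4, C7 and C9. C4-C2 breaks, and that opens the ring holding the amino-bearing carbon. C9-C7 breaks, and that opens the second ring. C9-C4 forms. C7-C2 rises to a double bond. At the saddle point the reacting atoms form a ring of four atoms. No hydrogen changes its carbon, and the amino group stays on C2.

The product is a cyclobutane whose new four-membered ring is made of C4, C9, the unlabelled methylene carbon and C7. Its new double bond leads out of the ring from C7 to C2, which now bears the amino and methyl groups as an enamine carbon.

Counted from the minimum at the reactant end of the path: electronic energies, gas phase, geometries from B3LYP-D3(BJ)/def2-SVP throughout. This step's barrier reads 53.5 kcal/mol at M06-2X/def2-TZVP and 54.1 kcal/mol at ωB97M-V/def2-TZVP, a move by +0.6 kcal/mol. That move has a median of +0.6 kcal/mol in its class (413 steps computed alike) and runs from -0.9 kcal/mol to +1.7 kcal/mol in eight of ten: this step lies inside that span. The barrier at M06-2X/def2-TZVP with the class's median added came within 1.5 kcal/mol of the barrier at ωB97M-V/def2-TZVP in eight of ten or more of these steps: allow for as much on a next step of the class. For this step too the sum came within the allowance: 54.1 kcal/mol, 0.0 kcal/mol from its barrier at ωB97M-V/def2-TZVP; without the median added the miss is 0.6 kcal/mol; this step is itself among the 413 steps counted.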